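What has to be made and what has to be broken? In `COC[C@H:8]([O:7][CH:1]=[CH2:4])[CH:3]=[CH2:5]` the bond C4-C5 forms between the two methylene ends, and the bond O7-C8 breaks. The drawn structures show the other changes. C1-O7 rises to a double bond, and C8-C3 rises to a double bond. C4-C1 drops to a single bond, and C3-C5 drops to a single bond. What comes out is the aldehyde `COC/C=C/CCC=O`. At the saddle point the reacting atoms form a ring of six atoms, in the boat shape.

A sceptic asks at once which calculation produced these structures. The saddle point and the minima on both sides were optimised at B3LYP-D3(BJ)/def2-SVP in the gas phase, and every other level is a single point on those structures. Before any energy is quoted its convention has to be known: what follows is electronic energy at B3LYP-D3(BJ)/def2-SVP in the gas phase wherever nothing else is named, with each barrier counted from the reactant at its lowest located minimum.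

How far does the barrier of this one step depend on the level that evaluates it? What does each of the other five levels do to it?

Begin with the closest relative by name: set against B3LYP-D3(BJ)/def2-SVP, B3LYP/6-31G(d)//B3LYP-D3(BJ)/def2-SVP moves the barrier, counted from the reactant at its lowest located minimum, by 0.9 kcal/mol, which counts as about the same, both in electronic energy in the gas phase. Next in line, set against B3LYP-D3(BJ)/def2-SVP, PBE0-D3(BJ)/def2-TZVP//B3LYP-D3(BJ)/def2-SVP raises the barrier, counted from the reactant at its lowest located minimum, by 2.3 kcal/mol, both in electronic energy in the gas phase. For the third name, set against B3LYP-D3(BJ)/def2-SVP, M06-2X/def2-TZVP//B3LYP-D3(BJ)/def2-SVP raises the barrier, counted from the reactant at its lowest located minimum, by 8.2 kcal/mol, both in electronic energy in the gas phase. The last name comes with two basis sets. With the one that the geometry also used, set against B3LYP-D3(BJ)/def2-SVP, ωB97X-D/def2-SVP//B3LYP-D3(BJ)/def2-SVP raises the barrier, counted from the reactant at its lowest located minimum, by 7.7 kcal/mol, both in electronic energy in the gas phase. With the other basis set, set against B3LYP-D3(BJ)/def2-SVP, ωB97X-D/def2-TZVP//B3LYP-D3(BJ)/def2-SVP raises the barrier, counted from the reactant at its lowest located minimum, by 6.3 kcal/mol, both in electronic energy in the gas phase.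

A shift says nothing until the starting value is known. How high is the barrier itself at each level? As the computed values stand, keeping the structures of the saddle point and of the minima on both sides as B3LYP-D3(BJ)/def2-SVP gave them, the barrier in electronic energy above the reactant at its lowest located minimum in the gas phase is 30.3 kcal/mol at B3LYP-D3(BJ)/def2-SVP, 31.2 kcal/mol at B3LYP/6-31G(d), 38.5 kcal/mol at M06-2X/def2-TZVP, 32.6 kcal/mol at PBE0-D3(BJ)/def2-TZVP, 38.0 kcal/mol at ωB97X-D/def2-SVP and 36.6 kcal/mol at ωB97X-D/def2-TZVP.

And what does the step give back once C4-C5 is made? At the geometry's own level the computed result is a -17.0 kcal/mol reaction energy in electronic energy between the separate, relaxed molecules of the two sides at B3LYP-D3(BJ)/def2-SVP in the gas phase. The first single point yields a -18.5 kcal/mol reaction energy in electronic energy between the separate, relaxed molecules of the two sides at B3LYP/6-31G(d)//B3LYP-D3(BJ)/def2-SVP in the gas phase. Then comes a -18.3 kcal/mol reaction energy in electronic energy between the separate, relaxed molecules of the two sides at PBE0-D3(BJ)/def2-TZVP//B3LYP-D3(BJ)/def2-SVP in the gas phase. The third name brings a -14.9 kcal/mol reaction energy in electronic energy between the separate, relaxed molecules of the two sides at M06-2X/def2-TZVP//B3LYP-D3(BJ)/def2-SVP in the gas phase. The remaining pair has a -18.5 kcal/mol reaction energy in electronic energy between the separate, relaxed molecules of the two sides at ωB97X-D/def2-SVP//B3LYP-D3(BJ)/def2-SVP in the gas phase and a -18.5 kcal/mol reaction energy in electronic energy between the separate, relaxed molecules of the two sides at ωB97X-D/def2-TZVP//B3LYP-D3(BJ)/def2-SVP in the gas phase.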